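The question is which bonds are new and which are gone in `[CH:4]#[N+:7][O-:3].C[C:6](c1ccc(OC(F)(F)F)cc1)=[S:5]>>C[C@@:6]1(c2ccc(OC(F)(F)F)cc2)[O:3][N:7]=[CH:4][S:5]1`, and where this step stands among the steps of its class.

In the reactant `[CH:4]#[N+:7][O-:3]`, C4 carries one hydrogen and N7, and N7 has O3 as its other neighbour. In the reactant `C[C:6](=[S:5])c1ccc(OC(F)(F)F)cc1`, C6 carries a methyl group and a benzene ring, and that ring bears a trifluoromethoxy group para to C6.

The step drawn here, read from left to right, is a 1,3-dipolar cycloaddition of a nitrile oxide to a thiocarbonyl group.

In the nitrile oxide, C4 is joined to N7 by a triple bond, N7 has a formal positive charge and O3 a formal negative charge. In the other reactant, S5 is joined to C6 by a double bond, and C6 is its only neighbour. The product, `C[C@@:6]1(c2ccc(OC(F)(F)F)cc2)[O:3][N:7]=[CH:4][S:5]1`, has no formal charges and contains a ring of five atoms, with O3, N7, C4, S5 and C6 in that order around it. Two bonds are new on the product side: C4-S5 forms between the carbon of the nitrile oxide and the sulfur, and O3-C6 forms between the oxygen of the nitrile oxide and the thiocarbonyl carbon. No drawn bond is gone altogether. S5-C6 drops to a single bond, and C4-N7, a triple bond in the nitrile oxide, is a double bond in the product. C4 has hydrogen, N7 and S5 as its neighbours in the ring compound. C6 has four different neighbours there, namely the methyl group, the substituted benzene ring, O3 and S5, and the product is drawn with one configuration at this carbon.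

The two levels differ in how the energy is computed, not in the structures: the geometries are those of B3LYP-D3(BJ)/def2-SVP; a reaction energy is the difference between the separate, relaxed molecules of the two sides; all energies are electronic energies in the gas phase. The reaction energy of this step is -36.6 kcal/mol at B3LYP-D3(BJ)/def2-SVP, -45.0 kcal/mol at ωB97M-V/def2-TZVP; that is a shift of -8.4 kcal/mol. Among the 71 steps counted for this class, the same change of level shifts the reaction energy by -7.5 kcal/mol in the median, by -9.4 kcal/mol to -6.5 kcal/mol in eight of ten; among those counted, this step lies inside that span. On a further step of the class, take 7.5 kcal/mol off its reaction energy at B3LYP-D3(BJ)/def2-SVP to estimate the one at ωB97M-V/def2-TZVP, give or take 1.9 kcal/mol, as far as that span reaches from the median; the margin tells how well the one level can stand in for the other in this class, not how accurate either is. Applied to this step, the rule turns -36.6 kcal/mol into -44.1 kcal/mol (less 7.5 kcal/mol), where ωB97M-V/def2-TZVP gives -45.0 kcal/mol, 0.9 kcal/mol away, inside the margin.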